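Start with what sits at the reacting atoms of `F[C:3](=[CH2:8])[CH:9]=[O:6].C1[CH:7]=[CH:1]1>>F[C:3]1=[CH:9][O:6][C@H:1]2C[C@H:7]2[CH2:8]1`: a fluorine on C3, one hydrogen on C9, two hydrogens on C8, and, in the second molecule, a methylene carbon that bridges C1 and C7. As drawn, from left to right, this step is a hetero-Diels-Alder reaction of a heterodiene with an alkene. What are the two molecules? You can read `[CH2:8]=[C:3](F)[CH:9]=[O:6]` as an aldehyde: O6 is double-bonded to C9, C9 is joined by a single bond to C3, and C3 is double-bonded to the methylene end C8. That chain of four atoms, O6, C9, C3 and C8, is the heterodiene, and the fluorine sits on one of its inner carbons. The second molecule, `[CH:1]1=[CH:7]C1`, is cyclopropene, a three-membered ring whose double bond C7-C1 is the alkene; C7 and C1 each bear one hydrogen. Which atoms meet? The two ends of the chain bond to the two alkene carbons: C8-C7 forms, and O6-C1 forms. So two bonds form, and no bond breaks. What becomes of the bonds in between? C3-C9 rises to a double bond. C8-C3 drops to a single bond, C9-O6 drops to a single bond, and C7-C1 drops to a single bond. At the saddle point the reacting atoms form a ring of six atoms, and the transition state is endo. The product `F[C:3]1=[CH:9][O:6][C@H:1]2C[C@H:7]2[CH2:8]1` has a new six-membered ring holding one oxygen, fused to the three-membered ring at C1 and C7. In it, C3 keeps the fluorine on its double bond to C9, C1 bears O6, and C7 bears the methylene C8. Barriers from the separated molecules, in electronic energy, in the gas phase, on geometries optimised at B3LYP-D3(BJ)/def2-SVP. The barrier of this step: 6.2 kcal/mol at B3LYP-D3(BJ)/def2-SVP; 9.3 kcal/mol at B3LYP-D3(BJ)/def2-TZVP; the move, +3.1 kcal/mol. The 153 steps of its class computed alike show +3.8 kcal/mol in the median for that change, eight of ten between +3.0 kcal/mol and +4.5 kcal/mol: this step lies inside that span. The barrier at B3LYP-D3(BJ)/def2-SVP with the class's median added came within 0.8 kcal/mol of the barrier at B3LYP-D3(BJ)/def2-TZVP in eight of ten or more of these steps: allow for as much on a next step of the class. On this step itself 6.2 kcal/mol with the median added gives 10.0 kcal/mol, 0.7 kcal/mol from the 9.3 kcal/mol at B3LYP-D3(BJ)/def2-TZVP: within that allowance.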